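`CC(=O)C[S:3]C.C[CH:9](C)[Br:8]`

Sulfur S3 in `CC(=O)C[S:3]C` carries a methyl group on one side and, on the other, a methylene joined to a ketone carbonyl. Carbon C9 in `C[CH:9](C)[Br:8]` carries two methyl groups, one hydrogen and the bromine Br8. The step as drawn is `CC(=O)C[S:3]C.C[CH:9](C)[Br:8]>>CC(=O)C[S@+:3](C)[CH:9](C)C.[Br-:8]`. As drawn, from left to right, this step is a bimolecular alkylation of a sulfide by an alkyl halide to a sulfonium salt. S3-C9 forms and C9-Br8 breaks. Bromine leaves as bromide, and the sulfur ends up with a formal positive charge and three carbon groups on it.

A chemist with only these structures would weigh the groups one by one. The forecaster reasoned that the carbonyl one carbon away should weaken sulfur slightly as a nucleophile. It reasoned that sulfur should still be well suited to attacking a carbon-bromine bond. The forecaster thought the two methyl groups on C9 would get in the way of the backside attack. It thought the weak carbon-bromine bond and the good leaving group would help. The forecaster argued that a polar medium should ease the growing charge separation. The forecaster inferred the height of the barrier from these opposing effects. The forecaster reasoned that making ions from neutral partners should cost energy, so that the transition state would be late. The forecaster thought that C9-Br8 would change before S3-C9 along the path, since a long and soft bond should start stretching as the sulfur comes in. The forecaster expected the whole passage to run in one stage with no hidden intermediate.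

Now to the path itself, starting from the reactant end. For the numbers along the way, barriers are counted from the complex of the two partners; unless something else is named they are given in electronic energy, in a conductor-like polarizable continuum model of acetonitrile, at B3LYP-D3(BJ)/ma-def2-SVP (with p functions on hydrogen); the geometries were optimised in that medium too. Bond orders are Wiberg bond orders in the IAO basis. Take S3 and Br8 around C9: at 24% of the stretch of the path in which the bonds change the electronic energy at B3LYP-D3(BJ)/ma-def2-SVP (with p functions on hydrogen) in a conductor-like polarizable continuum model of acetonitrile is 12.5 kcal/mol above the complex of the two partners, with S3-C9 at 2.96 Å (bond order 0.07), C9-Br8 at 2.45 Å (0.64).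

Where does the transition state lie? The transition state lies at 50% of the stretch of the path in which the bonds change. The blind forecast that the transition state would be late does not hold: the two forming and breaking bonds have made 48% of their change in bond order at the transition state, on average: by that measure (under 40% early, over 60% late) it is central; where it lies on the way, in per cent of the stretch, is another measure.

Now the height of the pass. The calculation gives a 23.1 kcal/mol barrier in electronic energy above the complex of the two partners at ωB97M-V/def2-TZVP//B3LYP-D3(BJ)/ma-def2-SVP (with p functions on hydrogen) in a conductor-like polarizable continuum model of acetonitrile. Beside it stands a 16.8 kcal/mol barrier in electronic energy above the complex of the two partners at B3LYP-D3(BJ)/ma-def2-SVP (with p functions on hydrogen) in a conductor-like polarizable continuum model of acetonitrile. The blind forecast of 23.0 kcal/mol for the barrier in electronic energy above the complex of the two partners at B3LYP-D3(BJ)/ma-def2-SVP (with p functions on hydrogen) in a conductor-like polarizable continuum model of acetonitrile was 6.2 kcal/mol too high.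

Next, the two bonds taken one at a time. C9-Br8 reaches half of its change at 40% of the stretch of the path in which the bonds change, and S3-C9 reaches half of its change at 64% of that stretch. The blind forecast that C9-Br8 would change before S3-C9 along the path has the numbers leaning in its favour: they put C9-Br8 ahead, though not by enough on every measure for a firm call. As for the shape of the path, the forecast that the path would run in one stage holds: the path has a single stage.

With S3 and Br8 in view again, at 98% of the stretch of the path in which the bonds change the electronic energy at B3LYP-D3(BJ)/ma-def2-SVP (with p functions on hydrogen) in a conductor-like polarizable continuum model of acetonitrile is 3.6 kcal/mol above the complex of the two partners, with S3-C9 at 2.04 Å (bond order 0.82), C9-Br8 at 3.22 Å (0.03). At 98% of that stretch the path is not yet at its end: the energy there lies 8.7 kcal/mol above the minimum at the product end of the path. The calculation finds a -5.1 kcal/mol reaction energy in electronic energy between the minima at the two ends of the path at B3LYP-D3(BJ)/ma-def2-SVP (with p functions on hydrogen) in a conductor-like polarizable continuum model of acetonitrile. At this level and between these minima, the forecast that making the ions would cost energy does not hold.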